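Note to self: begin with what the forecaster had in hand. It saw the structures, the bonds that change, the level, the medium and the question asked; it saw no number from the calculation.

The reaction as drawn: `c1c(ccc(C2=NC3(C(=O)N2)CCN(CC3)S(=O)(CCc2[c:7]([cH:2][c:9](cc2C)N2C(CNC2=O)=O)C)=O)c1)OC(F)(F)F.[C:5](F)(F)F>>N1(S(=O)(CCC2=C(C=[C:9](N3C(CNC3=O)=O)[C@H:2]([C:5](F)(F)F)[C:7]2C)C)=O)CCC2(CC1)C(=O)NC(c1ccc(cc1)OC(F)(F)F)=N2`

What happens here is an addition of a small carbon radical to a carbon of a six-membered aromatic ring.

Reading the labels: C2 is the ring CH between C7, which carries a methyl group, and C9, which carries the nitrogen of the five-membered ring. C5 is the radical carbon with its three fluorines. C2-C5 forms, while C7-C2 and C2-C9 each drop to a single bond. In the product C2 bears a hydrogen and the trifluoromethyl group, and the radical is drawn on C7.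

Now the forecaster's reasoning. The forecaster reasoned that the trifluoromethyl radical was reactive and electrophilic, so that it should add with ease. The forecaster argued that the two methyl groups and the alkyl chain would donate electron density to the ring, and that this should ease the addition slightly. The forecaster judged the nitrogen on C9 a weaker donor. The groups on C7 and C9 should add a penalty at C2, and a long forming bond should limit it. The forecaster also expected attraction between the radical and the large substrate to lower the energy of the transition state. The forecaster expected the strong new bond to outweigh the stabilisation lost by the ring. An early transition state should result, with a long forming C2-C5 bond and little distortion at C2.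

Now the calculation. The zero is the separate molecules, with gas-phase electronic energy. Both geometries and energies are those of the neural network potential OrbMol v2.

Take the ring bonds at C2, with C7-C2 of length 1.39 Å at the reactant end beside C2-C9 at 1.38 Å at the start of the path. Next come C7-C2 measuring 1.42 Å at the saddle point and C2-C9 measuring 1.41 Å at the saddle. Then there are C7-C2 measuring 1.51 Å in the path's last minimum and C2-C9 measuring 1.50 Å in the path's last minimum.

On the energies, the calculation puts the two sides at a reaction energy of -25.3 kcal/mol between the separated, relaxed molecules of both sides. The climb comes out as a barrier of 2.4 kcal/mol. The blind forecast of 3.0 kcal/mol for the barrier ended up 0.6 kcal/mol too high. The path was traced from a single starting conformer.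

For the forming bond, the optimised structures carry C2-C5 measuring 1.54 Å in the path's last minimum and C2-C5 measuring 2.17 Å in the transition state. The guess of 2.32 Å for C2-C5 ended up 0.15 Å too long. The potential stands in for ωB97M-V with def2-TZVPD. To agree with DFT on steps of this kind, the energy of the separated reactants was raised by four tenths of a kcal/mol.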